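What happens, and how high does the barrier lie, when these three partners meet: `C=C[C@@]1(C)C[C@H](C)[C@@]23CC[C@@H](C)[C@](C)([C@@H]2[C@H]([OH:8])CC3)[C@H](OC(C)=O)C1.Cn1cc[n+:9]([C:3](C)=O)c1.CC(C)C(=O)[O-:6]>>C=C[C@@]1(C)C[C@H](C)[C@@]23CC[C@@H](C)[C@](C)([C@@H]2[C@H]([O:8][C:3](C)=O)CC3)[C@H](OC(C)=O)C1.CC(C)C(=O)[OH:6].Cn1cc[n:9]c1`?

The forecaster thought that in the gas phase the isobutyrate would lie against the cation as a tight ion pair. It reasoned that this attraction would lower the energy of the reactants and that the charges would stay close during the step. The barrier should then reflect the cost of bending the planar acyl group toward a tetrahedral geometry and of reorganising the ion pair. The forecaster expected the secondary hydroxyl group near a quaternary centre and a ring fusion to be hard to approach, and it thought this would add to the barrier. The forecaster judged the acyl group very electrophilic and the carboxylate a strong base in the gas phase, and it concluded that these would offset part of the cost. From that balance it guessed a figure for the barrier.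

The forecaster reasoned that deprotonation would drive the oxygen attack, so the strongly basic carboxylate should hold the greater share of the proton at the saddle point. H8-O6 should then be a short bond. C3-N9 should be clearly stretched as C3 pyramidalises and the ring begins to depart. The forecaster thought that oxygen addition would be the main event there, and it expected full expulsion of the ring to remain ahead.

Now let us read the drawings themselves.

The step is an acyl transfer from an acyl imidazolium ion to an alcohol, with a carboxylate taking the proton.

The substrate carries its hydroxyl group on a five-membered ring, and one ester group elsewhere. That hydroxyl group is O8-H8. In the cation, C3 is bonded to N9 of the ring and bears a methyl group and a carbonyl oxygen. The isobutyrate carries its negative charge on O6. Between the drawings O8-C3 forms and H8-O6 forms, while C3-N9 breaks and O8-H8 breaks. The product side holds a second ester group on the substrate's skeleton, along with isobutyric acid and neutral methylimidazole.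

So what is the barrier?

Geometries and energies are those of the neural network potential OrbMol v2. The potential was fitted to ωB97M-V with def2-TZVPD. Electronic energies were corrected by a small network taught on related steps at the potential's target DFT level.

Energies are gas-phase electronic energy, measured from the minimum on the reactant side; at the start of the path the molecules form a single complex.

The computed step has an 18.8 kcal/mol barrier. The blind guess of 13.0 kcal/mol for the barrier lies 5.8 kcal/mol under the calculated value. The same step comes with a reaction energy of -7.1 kcal/mol, between the path's two minima, where the products remain together as one complex. The barrier counts from one conformer and arrangement of the partners, and a lower one is not ruled out.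

Let us go through the transition state bond by bond. Bond orders are Wiberg values, by GFN2-xTB.

Take the new carbon-oxygen bond. The computed structure has O8-C3 at 1.80 Å at the saddle point, and it carries an O8-C3 bond order of 0.47. The ester in the product has O8-C3 at 1.35 Å at the product end.

Next comes the proton. For the bond that O8 gives up, the calculation gives O8-H8 measuring 0.99 Å at the start of the path and O8-H8 measuring 1.32 Å in the transition state. That bond carries an O8-H8 bond order of 0.27. On the isobutyrate side the computed geometry has an H8-O6 bond order of 0.55, with H8-O6 of length 1.12 Å at the saddle point. The forecast of 1.10 Å for H8-O6 is 0.02 Å shorter than the calculated value. The acid on the product side has H8-O6 at 0.98 Å in the path's last minimum.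

That leaves the ring. The cation shows C3-N9 of length 1.45 Å at the reactant end. The computed saddle point pairs a C3-N9 bond order of 0.77 in the transition structure with a C3-N9 length of 1.54 Å at the saddle. The forecast of 1.75 Å for C3-N9 is 0.21 Å longer than the calculated value. Zero-point energy is not part of the electronic energies, and a hydrogen moves in this step. The path ends with the imidazole off the carbon, and a shallow adduct in between cannot be ruled out at the reference level.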